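On the drawn reaction `COC[CH2:1][C:5][O:7]C>>COC/[CH:1]=[CH:5]\[O:7]C`, the bond to make is H1-C5 and the bond to break is H1-C1. The reactant, `COC[CH2:1][C:5][O:7]C`, is an open chain, and the product, `COC/[CH:1]=[CH:5]\[O:7]C`, is an open chain built from the same atoms. As drawn, from left to right, this step is a 1,2-shift of hydrogen in a singlet carbene.

Take the reactant along its chain, atom by atom. A methyl group sits on an oxygen, that oxygen sits on a methylene carbon, and that methylene carbon is joined to C1. C1 carries two hydrogens, H1 and one unnamed hydrogen, and it is joined to C5. C5 is the carbene carbon: as drawn it has two neighbours, C1 and O7, and it carries no hydrogen. O7 carries the second methyl group. So the carbene carbon bears a methoxy group directly, and the carbon next to it bears a methoxymethyl group. Count the atoms and the reactant has five carbons, two oxygens and ten hydrogens. The product has the same count. Nothing enters and nothing leaves, and the step is a rearrangement inside one molecule.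

Now the account of the step. H1 starts on C1 and ends on C5, its neighbouring carbon. H1-C1 breaks and H1-C5 forms in the same step, and C1-C5 rises to a double bond. In the product C5 has three neighbours: C1, O7 and the former H1. C1 also has three: the methylene carbon, its remaining hydrogen and C5. O7 stays attached to C5, drawn with a single bond on both sides of the arrow, and the methoxymethyl group stays attached to C1. As drawn, these two groups stand on the same side of the new double bond, and so do the two hydrogens on C1 and C5. The product is an enol ether, and its second ether oxygen remains in the methoxymethyl group, untouched by the drawn change.

A bond's progress is the share made of its change in Wiberg bond order from end to end of the path; the energies, electronic, in the gas phase, at B3LYP-D3(BJ)/def2-SVP, count from the minimum at the reactant end of the path. The step has a barrier of 21.6 kcal/mol and a reaction energy of -41.1 kcal/mol. At the saddle point H1-C5 measures 1.31 Å (bond order 0.48) and H1-C1 measures 1.35 Å (bond order 0.42). The 74 steps of its class, computed alike, have a median of 48% for how far the two forming and breaking bonds have come at the saddle point, and eight of ten lie between 38% and 52%; here it is 52% on the mean: this step lies at the upper edge of that span, within a point of its end. Halved at the median of their reaction energies, -53.6 kcal/mol, these steps show a median of 44% at the saddle points of the more downhill half and of 51% in the other half: in this class the bonds have come less far at the saddle points of the more downhill steps; this step is of the less downhill half. Beside two other classes computed alike, from the most downhill on, each with its median reaction energy and the median of how far the bonds have come at its saddle points: this step's own class, 74 steps: -53.6 kcal/mol, 48%; 616 steps of the kind a hetero-Diels-Alder reaction of a diene with a heterodienophile: -15.4 kcal/mol, 43%; 482 steps of the kind a retro-hetero-Diels-Alder loss of carbon dioxide from a 3,6-dihydro-2-pyranone to a diene: -0.4 kcal/mol, 53%. Eight of ten or more of the steps of this step's class keep within 10 points of its median; allow for as much on a next step of the class; less far the more downhill that next step is.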